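`COc1cccc(/[C:8](=[N:6]\C)[O:9][C:2](C)=O)c1`

N6-C2 forms and O9-C2 breaks in `COc1cccc(/[C:8](=[N:6]\C)[O:9][C:2](C)=O)c1>>COc1cccc([C:8]([N:6](C)[C:2](C)=O)=[O:9])c1`. As drawn, from left to right, this step is a Mumm rearrangement. The reactant is built around C8, which carries a benzene ring and two heteroatoms: N6 through a drawn double bond and O9 through a single bond. The benzene ring bears a methoxy group meta to C8. N6 carries one methyl group, and its only other neighbour is C8. O9 joins C8 to C2, the carbonyl carbon of an acetyl group, and in the reactant two atoms, O9 and C8, lie between C2 and N6. C2 passes from O9 to N6, and the atom it leaves and the atom it reaches are both bonded to C8. C8-O9 rises to a double bond, and C8-N6 drops to a single bond. In the product N6 carries three carbon neighbours, C8, C2 and its methyl group, and no hydrogen. O9 is a carbonyl oxygen on C8, bonded to no other atom. The product is an imide, with the carbonyl carbons C8 and C2 both attached to N6. Reactant and product are neutral as drawn and are isomers of each other. Nothing was optimised in a solvent model: the gas-phase geometries are kept, and the energy in such a model is computed on them as they are; as its zero a barrier has the reactant at its lowest located minimum; one level serves throughout, B3LYP-D3(BJ)/def2-SVP, and the energies are electronic. From a conductor-like polarizable continuum model of acetonitrile to the SMD (solvation model based on density) continuum model of acetonitrile this step's barrier goes from 15.9 kcal/mol to 15.4 kcal/mol, and the shift is -0.5 kcal/mol. In the class as counted, 155 steps, a median shift of -0.5 kcal/mol is found, and a span of -0.8 kcal/mol to -0.3 kcal/mol for eight of ten; this step is one of the counted; it lies within that span. For a further step that belongs to this class, take 0.5 kcal/mol off the value in the conductor-like model of acetonitrile, and the result estimates that step's barrier in the SMD model of acetonitrile, plus or minus 0.3 kcal/mol, the farthest that the span runs from its median; what the margin covers is the shift's spread among the counted steps, not a model's error; the margin of this class is larger than half of its median shift (0.3 kcal/mol against 0.5 kcal/mol): in eight of ten counted steps the barrier shifts the same way, by -0.8 kcal/mol at one end and -0.3 kcal/mol at the other. Put to this step, the rule gives 15.9 kcal/mol less 0.5 kcal/mol, or 15.4 kcal/mol: to the tenth the barrier computed in the SMD model of acetonitrile; with nothing taken off the gap would be 0.5 kcal/mol.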